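The 3-pyridyl member: `C[N:3]([C:8](c1cccnc1)=[O:7])[Si:4](C)(C)C>>C/[N:3]=[C:8](\c1cccnc1)[O:7][Si:4](C)(C)C`

The 1,3-dioxolan-2-yl member: `C[N:3]([C:8](C1OCCO1)=[O:7])[Si:4](C)(C)C>>C/[N:3]=[C:8](\C1OCCO1)[O:7][Si:4](C)(C)C`

The pair shown is made of two reactions of a single class: from left to right as drawn, a 1,3-shift of a silyl group from nitrogen to oxygen each time.

Same in both: the reacting core, and the way it is rebuilt. The left-hand side is a tertiary amide. N3 carries a methyl group, the trimethylsilyl group through Si4, and the carbonyl carbon C8, and C8 has its double bond to O7. On the right-hand side the trimethylsilyl group is bound to O7, and N3 is doubly bound to C8. Bond changes, for both members: Si4-O7 forms and Si4-N3 breaks; N3-C8 rises to a double bond and C8-O7 drops to a single bond.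

The one changed group is the ring on C8. The 3-pyridyl member has a six-membered ring with one nitrogen atom. The 1,3-dioxolan-2-yl member has a saturated five-membered ring with two oxygen atoms, and the ring carbon between those oxygens is its point of attachment. On both sides of each reaction, one ring carbon is bound directly to C8, so the changed group stands on an atom whose bonds change. That ring carbon is three bonds from Si4 on each side. The ring oxygens of the 1,3-dioxolan-2-yl member are two bonds from C8, and the ring nitrogen of the 3-pyridyl member is three.

Two reaction energies within 1.0 kcal/mol of each other are too close to call; otherwise the more negative one is named as the lower; a reaction energy is, for both members, the difference between the reactant and the product, each at its lowest located minimum, left-hand side subtracted from right-hand side; the level B3LYP-D3(BJ)/def2-SVP and electronic energy are common to the four reaction energies; the four numbers rest on the structures optimised in the gas phase.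

Taken in the gas phase, the reaction energy is 3.4 kcal/mol in the 3-pyridyl member's case and 4.5 kcal/mol in the 1,3-dioxolan-2-yl member's, so that the 3-pyridyl member lies 1.1 kcal/mol lower.

In a conductor-like polarizable continuum model of toluene the reaction energy of the 3-pyridyl member is 4.4 kcal/mol and that of the 1,3-dioxolan-2-yl member 5.5 kcal/mol; the two differ by 1.1 kcal/mol, with the 3-pyridyl member the lower.

Subtracting the 3-pyridyl member's reaction energy from the 1,3-dioxolan-2-yl member's gives the energy of a formal exchange: the 1,3-dioxolan-2-yl member's reaction forwards, the 3-pyridyl member's backwards.

The step from the gas phase to the conductor-like model of toluene changes the reaction energy of the 3-pyridyl member by +1.0 kcal/mol and that of the 1,3-dioxolan-2-yl member by +1.0 kcal/mol: the difference stays at +1.1 kcal/mol, the same to the tenth.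

From 160 reactions of this class 216 pairs were formed and counted: the median shift of a reaction energy is 1.1 kcal/mol in size, the median change of a difference 0.2 kcal/mol; eight in ten differences change by 0.3 kcal/mol or less; a lower member can be named in the gas phase in 95 pairs: in the conductor-like model of toluene the same member is lower in 88, the other in none, and the call is too close in 7; this pair was itself counted.

If a further pair from the class is to be judged, the difference in the gas phase serves as the estimate in the conductor-like model of toluene, to within 0.3 kcal/mol eight times out of ten; in 88 of the 95 ranked pairs the lower member stays the same; the 0.2 kcal/mol of a difference compares with 1.1 kcal/mol for a reaction energy on its own: at least double; the counts compare one setting with the other and give no verdict on the continuum model.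

In this pair the difference is the same to the tenth at both settings, within the rule's 0.3 kcal/mol; the 3-pyridyl member stays the lower member, in the gas phase and in the conductor-like model of toluene.

How often such an estimate holds was counted on some computed cases of the class; for further cases it may hold less often.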